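Each molecule in `O=[C:2]=[CH:9]Br.O=[C:4]=[CH:1]Br>>O=[C:2]1[C@@H:9](Br)[C:4](=O)[C@@H:1]1Br` is a ketene: a central carbon doubly bonded to an oxygen atom and to a neighbouring carbon, and that neighbouring carbon bears one bromine atom and one hydrogen atom. The step drawn here, read from left to right, is a [2+2] cycloaddition of two ketenes to a cyclobutane-1,3-dione.

The two molecules are the same compound, bromoketene, and the labels tell them apart. In the left-hand molecule, C2 is the central carbon, doubly bonded to its oxygen and to C9, and C9 holds the bromine and the hydrogen. In the right-hand molecule, C4 is the central carbon, doubly bonded to its oxygen and to C1, and C1 holds the bromine and the hydrogen. All four reacting atoms are therefore carbon. C2 and C4 carry neither hydrogen nor halogen, and C9 and C1 carry no oxygen. Two bonds form and none breaks. C9-C4 forms between the bromine-bearing carbon of one molecule and the central carbon of the other. C2-C1 forms in the same step, joining the central carbon C2 to the bromine-bearing carbon C1. C9-C2 drops to a single bond, and C1-C4 drops to a single bond. Both carbon-oxygen double bonds and all the bonds to bromine and hydrogen are drawn unchanged. The product is a four-membered ring of carbon atoms, running C2, C9, C4, C1, with two adjacent ring atoms from each ketene. C2 and C4 are now ring carbonyl carbons facing each other across the ring, C9 and C1 each bear a bromine and a hydrogen, and the drawn structure specifies the configuration at C9 and at C1.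

In this class two molecules meet at the saddle point; level, geometries and harmonic frequencies: B3LYP-D3(BJ)/def2-SVP, gas phase; both barriers count from the separated molecules. The energy that vibrations keep at absolute zero, the zero-point energy, differs between starting point and saddle point: that difference is added. The barrier goes from 12.0 kcal/mol in electronic energy to 12.9 kcal/mol with zero-point energy: by +0.9 kcal/mol. Over 99 counted reactions of the class: a median of +1.2 kcal/mol, +0.7 kcal/mol to +1.7 kcal/mol for four in five. Among these reactions a correction of +1.2 kcal/mol brought the electronic barrier to the one with zero-point energy, within a margin of 0.5 kcal/mol, in at least four cases in five. For this reaction the sum is 13.2 kcal/mol, the computed barrier 12.9 kcal/mol: a gap of 0.3 kcal/mol, inside the margin.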